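Student: Which bonds have to be made and broken in `C/[C:9](=[N:5]\O)[CH:6](N)[OH:7]>>C[C:9]1([OH:7])[N:5](O)[CH:6]1N`, and what does the calculation say about its barrier?

Tutor: The bonds to make are C6-N5 and C9-O7, the bond to break is C6-O7, and C9-N5 drops to a single bond. In this step, as in every member of its class, a carbon-nitrogen bond forms, a carbon-oxygen bond forms, a carbon-oxygen bond breaks and a carbon-nitrogen double bond becomes a single bond; the members are steps that start from one molecule, all from a public data set and recomputed here. Membership goes by the changing bonds and by which of them share an atom, not by what else the molecule bears; the largest member has 9 non-hydrogen atoms. Read the reactant along its chain. C9 carries a methyl group and is joined by a double bond to N5, and N5 carries a hydroxyl group, which makes this end of the molecule an oxime. C9 is also bonded to the neighbouring carbon C6. C6 bears one hydrogen, an amino group and the hydroxyl group of O7. In the step, O7 moves from C6 to the neighbouring carbon C9, and N5 takes up the place that O7 leaves on C6. At the saddle point the reacting atoms C6, O7, C9 and N5 form a ring of four atoms. What is new in the product is a three-membered ring of C9, N5 and C6. C9 is now a ring carbon bearing the methyl group and the hydroxyl group of O7, C6 a ring carbon bearing the amino group and one hydrogen, and N5 a ring nitrogen bearing its hydroxyl group.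

Electronic energies in the gas phase, barriers from the minimum at the reactant end of the path; both levels on geometries from B3LYP-D3(BJ)/def2-SVP. The barrier of this step: 59.1 kcal/mol at B3LYP-D3(BJ)/def2-SVP; 61.8 kcal/mol at ωB97M-V/def2-TZVP; the move, +2.7 kcal/mol. That move has a median of +0.9 kcal/mol in its class (74 steps computed alike) and runs from -3.3 kcal/mol to +3.1 kcal/mol in eight of ten: this step lies inside that span. The class moves by +0.9 kcal/mol in the median, by less than its allowance; on a single step the median may help or not; for a next step computed alike expect the barrier at ωB97M-V/def2-TZVP within 4.2 kcal/mol of its barrier at B3LYP-D3(BJ)/def2-SVP plus the class's median: of the steps counted, eight of ten or more bear that out. This step's own two misses: 2.7 kcal/mol with nothing added, 1.8 kcal/mol with the median added (60.0 kcal/mol against 61.8 kcal/mol); the second is within the allowance. This step is itself among the 74 steps counted.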